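`COC(=O)[C:4]1=[C:7](C(=O)OC)[CH2:2][S:3](=O)(=O)[CH2:9]1`

The reactant is a single molecule built on a five-membered ring. In that ring, S3 carries two oxygens as a sulfonyl group and is bonded to the methylene carbons C2 and C9. These lead on to C7 and C4, the two carbons joined by the ring's double bond. A methyl ester group sits on C4 and another on C7, so each ester is attached one bond away from a methylene carbon that is bonded to sulfur. The reaction as drawn is `COC(=O)[C:4]1=[C:7](C(=O)OC)[CH2:2][S:3](=O)(=O)[CH2:9]1>>COC(=O)[C:4]([C:7](C(=O)OC)=[CH2:2])=[CH2:9].O=[S:3]=O`. The step drawn here, read from left to right, is a cheletropic loss of sulfur dioxide from a 3-sulfolene to a diene.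

Across the arrow, C2-S3 breaks and C9-S3 breaks, so the sulfur leaves with both of its oxygens. C7-C4 drops to a single bond, while C2-C7 rises to a double bond and C4-C9 rises to a double bond.

Several questions open here. How high is the saddle point between these two ends? From what point is that height counted? What becomes of the number when the structures stay and the level changes, and what when the medium changes? And where does the step end?

Unless something else is named, an energy here is an electronic energy at ωB97M-V/def2-TZVP on geometries from B3LYP-D3(BJ)/def2-SVP in the gas phase, and a barrier is counted from the reactant at its lowest located minimum. For the loss of both carbon-sulfur bonds, the calculation finds a barrier in electronic energy above the reactant at its lowest located minimum at ωB97M-V/def2-TZVP//B3LYP-D3(BJ)/def2-SVP in the gas phase that comes to 35.1 kcal/mol.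

With one molecule on the left, no complex of two partners enters the count. The path's own end offers a second starting point, with a barrier in electronic energy above the minimum at the reactant end of the path at ωB97M-V/def2-TZVP//B3LYP-D3(BJ)/def2-SVP in the gas phase that comes to 35.1 kcal/mol.

Next comes the level of theory, with the geometries held in place. Keeping the structures of the saddle point and of the minima on both sides as B3LYP-D3(BJ)/def2-SVP gave them, the barrier in electronic energy above the reactant at its lowest located minimum in the gas phase is 21.3 kcal/mol at B3LYP-D3(BJ)/def2-SVP, 24.8 kcal/mol at B3LYP/6-31G(d), 24.4 kcal/mol at B3LYP-D3(BJ)/6-31G(d), 36.1 kcal/mol at ωB97X-D/def2-TZVP and 35.1 kcal/mol at ωB97M-V/def2-TZVP.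

Each of these can also be read against the level that supplied the geometries. Set against B3LYP-D3(BJ)/def2-SVP, B3LYP/6-31G(d)//B3LYP-D3(BJ)/def2-SVP raises the barrier, counted from the reactant at its lowest located minimum, by 3.5 kcal/mol, both in electronic energy in the gas phase. Likewise, set against B3LYP-D3(BJ)/def2-SVP, B3LYP-D3(BJ)/6-31G(d)//B3LYP-D3(BJ)/def2-SVP raises the barrier, counted from the reactant at its lowest located minimum, by 3.1 kcal/mol, both in electronic energy in the gas phase. For a further level, set against B3LYP-D3(BJ)/def2-SVP, ωB97X-D/def2-TZVP//B3LYP-D3(BJ)/def2-SVP raises the barrier, counted from the reactant at its lowest located minimum, by 14.8 kcal/mol, both in electronic energy in the gas phase.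

The last variation is the medium, taken in two continuum models for each of two solvents. Going from the gas phase to a conductor-like polarizable continuum model of acetonitrile at B3LYP-D3(BJ)/def2-SVP, in electronic energy, raises the barrier, counted from the reactant at its lowest located minimum, by 1.1 kcal/mol, and going from the gas phase to the SMD (solvation model based on density) continuum model of acetonitrile at B3LYP-D3(BJ)/def2-SVP, in electronic energy, raises the barrier, counted from the reactant at its lowest located minimum, by 1.5 kcal/mol. For the other solvent, going from the gas phase to a conductor-like polarizable continuum model of toluene at B3LYP-D3(BJ)/def2-SVP, in electronic energy, moves the barrier, counted from the reactant at its lowest located minimum, by 0.7 kcal/mol, which counts as about the same, and going from the gas phase to the SMD (solvation model based on density) continuum model of toluene at B3LYP-D3(BJ)/def2-SVP, in electronic energy, moves the barrier, counted from the reactant at its lowest located minimum, by 1.0 kcal/mol, which counts as about the same.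

What remains is where the step leads, with the diene and sulfur dioxide at the far end of the path. The step shows a reaction energy in electronic energy between the minima at the two ends of the path at B3LYP-D3(BJ)/def2-SVP in the gas phase that comes to -2.6 kcal/mol. It also carries a reaction energy in electronic energy between the minima at the two ends of the path at ωB97M-V/def2-TZVP//B3LYP-D3(BJ)/def2-SVP in the gas phase that comes to 10.3 kcal/mol.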